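`C[C:2]#[N+:7][O-:5].COC(=O)[C:4](OC(C)=O)=[CH2:3]`

Notes to self on the bonds: C2-C4 forms and O5-C3 forms. Those are the two new bonds, and nothing is broken outright. In the drawn structures C2-N7 drops to a double bond and C4-C3 drops to a single bond.

The partners are `C[C:2]#[N+:7][O-:5]`, whose carbon C2 carries a methyl group and whose O5 carries the formal negative charge next to a positive N7, and `[CH2:3]=[C:4](OC(C)=O)C(=O)OC`, an alkene with a methylene end C3 and a carbon C4 that bears both the methyl ester group and the acetoxy group. The product `COC(=O)[C@:4]1(OC(C)=O)[CH2:3][O:5][N:7]=[C:2]1C` is a ring of five atoms as drawn, with C4 now bonded to four non-hydrogen neighbours and sitting beside the methyl-bearing C2. Labelled version for later: `C[C:2]#[N+:7][O-:5].COC(=O)[C:4](OC(C)=O)=[CH2:3]>>COC(=O)[C@@:4]1(OC(C)=O)[C:2](C)=[N:7][O:5][CH2:3]1`.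

At the saddle point the reacting atoms C2, N7, O5, C3 and C4 form a ring of five atoms, and the carbonyl group of the methyl ester is s-trans to the reacting C4-C3 double bond. All geometries were optimised at B3LYP-D3(BJ)/def2-SVP; every other level below is a single point on those structures.

Questions to carry along: how high is the barrier at the geometry's own level? How far does the number differ at each other level? What does the reaction energy do alongside?

Convention before any energy: unless something else is named, an energy here is an electronic energy at B3LYP-D3(BJ)/def2-SVP in the gas phase, and a barrier is counted from the separated molecules. For the geometry's own level the calculation gives a barrier of 7.8 kcal/mol in electronic energy above the separated molecules at B3LYP-D3(BJ)/def2-SVP in the gas phase. The ring closure comes with a reaction energy in electronic energy between the separate, relaxed molecules of the two sides at B3LYP-D3(BJ)/def2-SVP in the gas phase that comes to -41.2 kcal/mol.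

Next level, other functional name, same basis set name. Set against B3LYP-D3(BJ)/def2-SVP, PBE0-D3(BJ)/def2-SVP//B3LYP-D3(BJ)/def2-SVP moves the barrier, counted from the separated molecules, by 0.0 kcal/mol, which counts as about the same, both in electronic energy in the gas phase. Its single points have a reaction energy in electronic energy between the separate, relaxed molecules of the two sides at PBE0-D3(BJ)/def2-SVP//B3LYP-D3(BJ)/def2-SVP in the gas phase that comes to -47.5 kcal/mol.

Then the triple-zeta name with that functional name kept. Set against B3LYP-D3(BJ)/def2-SVP, PBE0-D3(BJ)/def2-TZVP//B3LYP-D3(BJ)/def2-SVP raises the barrier, counted from the separated molecules, by 2.6 kcal/mol, both in electronic energy in the gas phase. Here I note a reaction energy in electronic energy between the separate, relaxed molecules of the two sides at PBE0-D3(BJ)/def2-TZVP//B3LYP-D3(BJ)/def2-SVP in the gas phase that comes to -44.3 kcal/mol.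

The remaining level in my set: set against B3LYP-D3(BJ)/def2-SVP, ωB97X-D/def2-TZVP//B3LYP-D3(BJ)/def2-SVP raises the barrier, counted from the separated molecules, by 7.3 kcal/mol, both in electronic energy in the gas phase. For product against reactants it yields a reaction energy in electronic energy between the separate, relaxed molecules of the two sides at ωB97X-D/def2-TZVP//B3LYP-D3(BJ)/def2-SVP in the gas phase that comes to -42.1 kcal/mol.

All four barriers side by side, for quick lookup: with the saddle point and the minima on both sides kept as optimised at B3LYP-D3(BJ)/def2-SVP, the barrier in electronic energy above the separated molecules in the gas phase comes to 7.8 kcal/mol at B3LYP-D3(BJ)/def2-SVP, 7.8 kcal/mol at PBE0-D3(BJ)/def2-SVP, 10.4 kcal/mol at PBE0-D3(BJ)/def2-TZVP and 15.1 kcal/mol at ωB97X-D/def2-TZVP.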